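What could the forecaster see, and what was hidden from it? It saw the two drawn structures, the list of changing bonds, and the level and the medium; it saw no number. The reactant is `CO[C:5]1([NH:6]C)[NH:8][CH:1]1O`, the product is `[H]/[N:8]=[C:5](\OC)[CH:1](O)[NH:6]C`. In the reactant C1, C5 and N8 make a three-membered ring. C5 carries a methoxy group and the methylamino nitrogen N6, and C1 carries a hydroxyl group. Set beside the product, three bonds differ as drawn. C1-N6 forms. C1-N8 breaks. N6-C5 breaks. The reacting atoms C1, N6, C5 and N8 make a ring of four atoms at the transition state.

What did the forecaster make of this? The forecaster reasoned that the methoxy group would support positive character at C5 and that the hydroxyl group would do the same at C1. It reasoned that the lone pair of N6 could bridge the two carbons. Opening of the small ring and the new double bond to nitrogen were expected to release energy, so the forming bond should still be long at the saddle point. The breaking ring bond was expected to be stretched only moderately. The forecaster argued that three bond changes without any helper would keep the barrier up, and it thought that ring opening and the two oxygen groups would hold the barrier below that of an unassisted cleavage. On the whole it expected a central transition state.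

What has to be known first? The geometry at the saddle point. The calculation gives 2.17 Å for C1-N6 and 2.24 Å for C1-N8 and 1.52 Å for N6-C5 at the transition state. Of the two distances to C1, C1-N6 at the transition state, 2.17 Å, is shorter than C1-N8, 2.24 Å.

Distances alone do not tell what remains of a bond, and a second measure is needed. Its definition: bond orders are Wiberg bond orders in the IAO basis and charges are IAO charges, at B3LYP-D3(BJ)/def2-SVP on the data set's geometries. The calculation gives a bond order of 0.33 for C1-N6 at the transition state, a bond order of 0.21 for C1-N8 and a bond order of 0.80 for N6-C5. The bond between C5 and N8 has a bond order of 1.27 for C5-N8. How far has each bond come? On the ring bond: C1-N8 has made 80% of its change in bond order. On the new bond: C1-N6 has made 31% of its change in bond order. On the bond from N6 to C5: N6-C5 has made 21% of its change in bond order. On the average: the three forming and breaking bonds have made 44% of their change in bond order on average. Where does the charge sit? The calculation puts a charge of -0.73 e on N8 and a charge of 0.20 e on C1.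

Now the energies, and with them the question of what they refer to. The convention: the level is B3LYP-D3/TZVP in the gas phase and the energies are given in electronic energy, unless something else is named; a barrier is counted from the reactant as the data set optimised it on its own. Bond orders and charges are ours, at B3LYP-D3(BJ)/def2-SVP on the geometries of the RGD1 data set; the energies are that set's own, at B3LYP-D3/TZVP; the set assigned the saddle point to this reaction with a trained classifier, and it reports no path followed from it at a DFT level. How high is the saddle point? The calculation gives a 48.5 kcal/mol barrier in electronic energy at B3LYP-D3/TZVP in the gas phase (above the reactant as the data set optimised it on its own). What separates the two sides? The calculation gives a reaction energy of -31.7 kcal/mol in electronic energy at B3LYP-D3/TZVP in the gas phase (between the molecules of the two sides, each as the data set optimised it on its own). And the way back? The calculation gives a reverse barrier in electronic energy at B3LYP-D3/TZVP in the gas phase (above the product as the data set optimised it on its own) that comes to 80.2 kcal/mol.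

The verdicts remain, item by item. On the forming bond: the blind forecast of 2.10 Å for C1-N6 at the transition state was 0.07 Å too short, which counts as a hit. On the breaking ring bond: the forecast of 1.95 Å for C1-N8 was 0.29 Å too short. On the character of the saddle point: the blind forecast that the transition state would be central holds: the transition state is central. On the barrier: the blind forecast of 32.0 kcal/mol for the barrier in electronic energy at B3LYP-D3/TZVP in the gas phase (above the reactant as the data set optimised it on its own) was 16.5 kcal/mol too low.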